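A: Here is the first of the pair, drawn with its reacting atoms: `COC(=O)c1ccc([CH2:2][CH2:4][O:8][CH:3]=[O:7])cc1>>COC(=O)c1ccc([CH:2]=[CH2:4])cc1.[O:8]=[CH:3][OH:7]`. C2 carries the 4-(methoxycarbonyl)phenyl group, joined directly through a ring carbon. C4 carries O8, and O8 is joined to C3.

B: And the second?

A: Its reactant is `N#CC[CH2:2][CH2:4][O:8][CH:3]=[O:7]`. C4, O8, C3 and O7 stay as they are, and the group on C2 is now cyanomethyl. The changed group sits directly on an atom that loses a bond.

B: Which bonds are involved?

A: H2-O7 forms, H2-C2 breaks and C4-O8 breaks. C2-C4 rises to a double bond, O8-C3 rises to a double bond, and C3-O7 drops to a single bond. The reacting atoms form a ring of six atoms at the transition state, and the products are an alkene and formic acid.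

B: What would one have expected from the structures alone?

A: The forecaster reasoned that an aryl ring on C2 could conjugate with the forming double bond. It reasoned that the ring and its para ester should also make H2 easier to remove. The cyano group would act on H2 only inductively through one saturated carbon, and the new alkene would have no conjugation. The forecaster expected the 4-(methoxycarbonyl)phenyl member to have the lower barrier. It guessed a definite size for the gap as well. The level is ωB97M-V/def2-TZVP//B3LYP-D3(BJ)/def2-SVP in the gas phase and the energies are given in electronic energy, unless something else is named; a barrier is counted from the reactant at its lowest located minimum. On the ordering of the pair, the blind forecast that the 4-(methoxycarbonyl)phenyl member would have the lower barrier holds: the barrier in electronic energy above the reactant at its lowest located minimum at ωB97M-V/def2-TZVP//B3LYP-D3(BJ)/def2-SVP in the gas phase for the 4-(methoxycarbonyl)phenyl member, 49.8 kcal/mol, is lower than that for the cyanomethyl member, 54.3 kcal/mol.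

B: And the size of the gap?

A: The blind forecast of 3.0 kcal/mol for the gap by which the 4-(methoxycarbonyl)phenyl member would lie below the other, both barriers taken in electronic energy above the reactant at its lowest located minimum at ωB97M-V/def2-TZVP//B3LYP-D3(BJ)/def2-SVP in the gas phase, came out 1.5 kcal/mol too small, which counts as a hit. In the calculation, the barrier in electronic energy above the reactant at its lowest located minimum at ωB97M-V/def2-TZVP//B3LYP-D3(BJ)/def2-SVP in the gas phase of the cyanomethyl member lies 4.5 kcal/mol above that of the 4-(methoxycarbonyl)phenyl member.

B: Now the transition states. The group stands on C2. What do H2-C2 and H2-O7 look like?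

A: By bond order is meant the Wiberg bond order in the IAO basis, by charge the IAO charge, at B3LYP-D3(BJ)/def2-SVP. The optimised saddle points have H2-O7 at 1.25 Å and H2-C2 at 1.37 Å and C4-O8 at 1.90 Å at the transition state of the 4-(methoxycarbonyl)phenyl member, and H2-O7 at 1.27 Å and H2-C2 at 1.35 Å and C4-O8 at 1.98 Å at the transition state of the cyanomethyl member. The two members are about the same in the H2-O7 distance, the H2-C2 distance, the charge on H2, the charge on C2, the charge on C4 and the charge on O7, all at the transition state.

B: Then C4-O8, on the carbon joined to C2?

A: C4-O8 at the transition state of the 4-(methoxycarbonyl)phenyl member, 1.90 Å, is shorter than that bond at the transition state of the cyanomethyl member, 1.98 Å. O8 itself carries -0.42 e on O8 at the transition state of the 4-(methoxycarbonyl)phenyl member, beside -0.44 e on O8 at the transition state of the cyanomethyl member.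

B: How evenly do the bonds change within each member?

A: C4-O8 and H2-O7 are about equally far along at the transition state of the 4-(methoxycarbonyl)phenyl member. At the transition state of the cyanomethyl member, C4-O8 and H2-C2 are about equally far along. Along the path, the transition state is central in both members.

B: Where does the step end?

A: As computed, the reaction energy in electronic energy between the separate, relaxed molecules of the two sides at ωB97M-V/def2-TZVP//B3LYP-D3(BJ)/def2-SVP in the gas phase for the 4-(methoxycarbonyl)phenyl member, 16.2 kcal/mol, is lower than that for the cyanomethyl member, 18.5 kcal/mol.

B: And the barriers at the geometry's own level?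

A: The barrier in electronic energy above the reactant at its lowest located minimum at B3LYP-D3(BJ)/def2-SVP in the gas phase for the cyanomethyl member, 50.1 kcal/mol, is higher than that for the 4-(methoxycarbonyl)phenyl member, 45.1 kcal/mol.

B: Does the C4-O8 distance at the transition state go with the barrier in this pair?

A: In this pair the lower barrier in electronic energy above the reactant at its lowest located minimum at ωB97M-V/def2-TZVP//B3LYP-D3(BJ)/def2-SVP in the gas phase goes with the shorter C4-O8 distance at the transition state.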